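`C[CH:7]([C:5](=O)O)/[CH:2]=[CH:9]\[CH3:3]`

Which bonds change when this unsaturated acid comes apart into a diene and formic acid, and how high is the barrier of that step?

Start with the groups as drawn. C7 carries the carboxylic acid group, whose carbon is C5, along with a methyl group and one hydrogen, and it is joined to C2 of a carbon-carbon double bond. At the other end of that double bond, C9 carries the methyl carbon C3, and H3 is one of the three hydrogens on C3. The step as drawn is `C[CH:7]([C:5](=O)O)/[CH:2]=[CH:9]\[CH3:3]>>C/[CH:7]=[CH:2]/[CH:9]=[CH2:3].O=[CH:5]O`. What changes in this step is this: a carbon-hydrogen bond forms, a carbon-carbon bond breaks, a carbon-hydrogen bond breaks, two carbon-carbon single bonds become double bonds and a carbon-carbon double bond becomes a single bond; the class of this step holds steps that start from one molecule, taken from two public data sets and computed anew, that share one pattern of such changes with it. For the class it counts which bonds change and which of them share an atom, nothing else in the molecule; no member has more than 9 non-hydrogen atoms.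

In the drawn reactant, C7 and C3 stand cis across the C2-C9 double bond. H3 is the atom shared by two of the changes: the C3-H3 bond breaks and the C5-H3 bond forms. The C5-C7 bond breaks, which parts the carboxylic acid carbon from the chain. Along the chain, C2-C7 rises to a double bond, C9-C2 drops to a single bond and C9-C3 rises to a double bond. At the saddle point, C5, C7, C2, C9, C3 and H3 form a ring of six reacting atoms. Two molecules result. One is a diene with a methylene end at C3 and a trans double bond at C7, which bears the methyl group and one hydrogen. The other is formic acid, in which C5 now bears the former H3.

In this class one molecule passes through the saddle point; level, geometries and harmonic frequencies: B3LYP-D3(BJ)/def2-SVP; an ideal gas, 298.15 K, 1 atm; barriers count from the minimum at the reactant end of the path. To the electronic barrier are added the changes in zero-point energy and thermal enthalpy and the entropy term, which is minus the temperature times the change in entropy. In free energy the barrier of this step reads 58.6 kcal/mol, in electronic energy 61.0 kcal/mol: they differ by the correction, -2.4 kcal/mol. 30 of this class's steps give a median correction of -4.2 kcal/mol; their middle four fifths span -5.5 kcal/mol to -2.7 kcal/mol; the step told here lies over that range. For a further step of the class: its electronic barrier less 4.2 kcal/mol, margin 1.5 kcal/mol: enough in at least four of five counted steps. On this step the rule predicts 56.8 kcal/mol, the calculation finds 58.6 kcal/mol, 1.8 kcal/mol away, outside the margin.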